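Bonds to make and break in `CC[C:2]1(CC)[CH:4]=[CH:7][CH:10]=[CH:8][CH2:6][S:9]1(=O)=O>>CC[C:2](CC)=[CH:4]/[CH:7]=[CH:10]\[CH:8]=[CH2:6].O=[S:9]=O`: C2-S9 and C6-S9 break, and the new double bonds lie between carbons already joined on the left.

The step drawn here, read from left to right, is a cheletropic loss of sulfur dioxide from a 2,7-dihydrothiepine 1,1-dioxide to a hexa-1,3,5-triene whose middle double bond is cis along the chain.

The reactant, `CC[C:2]1(CC)[CH:4]=[CH:7][CH:10]=[CH:8][CH2:6][S:9]1(=O)=O`, is a seven-membered ring of six carbons and one sulfur. S9 carries two doubly bonded oxygens and is bonded to C2 and C6. C2 bears two ethyl groups and no hydrogen. C6 is a methylene carbon with two hydrogens, and its other carbon neighbour is C8. Between C2 and C6 lie C4, C7, C10 and C8, with one hydrogen each; the ring has double bonds at C4-C7 and C10-C8, with the single bond C7-C10 between them.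

The product side has two separate molecules. One is the open-chain triene `[CH2:6]=[CH:8]/[CH:10]=[CH:7]\[CH:4]=[C:2](CC)CC`, with C2 and C6 as its two ends. The other is sulfur dioxide, `O=[S:9]=O`, where S9 is bonded to its two oxygens and to no carbon. Along the chain, C2-C4 rises to a double bond, C7-C10 rises to a double bond and C8-C6 rises to a double bond. C4-C7 drops to a single bond, and C10-C8 drops to a single bond.

Both levels are run on one set of geometries, from B3LYP-D3(BJ)/def2-SVP; the comparison is of electronic energies in the gas phase; a reaction energy is the difference between the separate, relaxed molecules of the two sides. This step's reaction energy reads 10.5 kcal/mol at B3LYP-D3(BJ)/def2-SVP and 9.6 kcal/mol at B3LYP-D3(BJ)/def2-TZVP: the reaction energy shifts by -0.9 kcal/mol. Over 137 counted steps of this class, the median shift is +3.2 kcal/mol and eight of ten fall between +1.7 kcal/mol and +3.9 kcal/mol; among those counted, this step lies under that span. On a further step of the class, add 3.2 kcal/mol to its reaction energy at B3LYP-D3(BJ)/def2-SVP to estimate the one at B3LYP-D3(BJ)/def2-TZVP, give or take 1.5 kcal/mol, as far as that span reaches from the median; the margin tells how well the one level can stand in for the other in this class, not how accurate either is. On this step: 10.5 kcal/mol plus 3.2 kcal/mol gives 13.7 kcal/mol; at B3LYP-D3(BJ)/def2-TZVP the calculation gives 9.6 kcal/mol, 4.1 kcal/mol away, outside the margin.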